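Bonds to make and break in `O=CC[NH:5][CH:3]=O>>[H][H].O=CC[N:5]=[C:3]=O`: H5-H3 has to form, C3-H3 and N5-H5 have to break, and N5-C3 rises to a double bond. Its class: steps of two public data sets, computed anew, in which bonds between the same elements form, break and change their order in the same pattern.

The reactant is one open-chain molecule, a secondary formamide with an aldehyde at the end of its substituent. Reading along the chain as drawn: the aldehyde carbon with its oxygen and its own hydrogen, then a methylene carbon, then N5, then C3 with its oxygen. The drawing has no ring anywhere.

C3 is the formyl carbon: it carries H3, a double bond to oxygen and a single bond to N5. N5 is the amide nitrogen: it carries H5, the single bond to C3 and a single bond to the methylene carbon. H3 and H5 sit at the two ends of N5-C3. The methylene carbon and the aldehyde group have no bond on the list of changes, and the carbon-oxygen double bond at C3 is drawn on both sides of the arrow.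

One molecule goes in and two come out. H3 and H5 end up bonded to each other as dihydrogen, a separate molecule. At the saddle point, H3, C3, N5 and H5 form a ring of four atoms.

New in the organic product is an isocyanate group: C3 bears no hydrogen and has double bonds to N5 and to its oxygen, while N5 bears no hydrogen and has the methylene carbon as its one substituent.

Geometries from B3LYP-D3(BJ)/def2-SVP; on them electronic energies in the gas phase, barriers from the minimum at the reactant end of the path. 84.6 kcal/mol at B3LYP/def2-SVP, 84.1 kcal/mol at B3LYP-D3(BJ)/def2-SVP: this step's barrier moves by -0.5 kcal/mol between the two. Among the 52 steps of its class computed alike the median move is -0.4 kcal/mol; between -0.8 kcal/mol and -0.1 kcal/mol lie eight of ten: this step lies inside that span. Between B3LYP/def2-SVP and B3LYP-D3(BJ)/def2-SVP the class's median move is small, -0.4 kcal/mol: on a next step of this class computed alike it is the allowance that counts: 0.4 kcal/mol around the barrier at B3LYP/def2-SVP with the median added, as in eight of ten or more of these steps. On this step itself 84.6 kcal/mol with the median added gives 84.2 kcal/mol, 0.1 kcal/mol from the 84.1 kcal/mol at B3LYP-D3(BJ)/def2-SVP: within that allowance; without the median added the miss is 0.5 kcal/mol; this step is itself among the 52 steps counted.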